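Begin with the drawing: `CC(C)C[C:9]1([C:6](=O)[N:3]=[N+:1]=[N-:2])CC1>>CC(C)C[C:9]1([N:3]=[C:6]=O)CC1.[N:1]#[N:2]`. What sits at the reacting atoms? The reactant holds a three-membered carbon ring. One ring carbon, C9, also bears an isobutyl chain and the carbonyl carbon C6. The neighbour of C6 on its far side is N3, the azide nitrogen, and N1 and N2 continue that chain.

The step drawn here, read from left to right, is a Curtius rearrangement.

What must change? C9-N3 forms, while C9-C6 and N3-N1 break. C6-N3 rises to a double bond and N1-N2 to a triple bond, and N1 and N2 leave as dinitrogen.

What could be expected before any calculation? The forecaster judged C9 an electron-rich migrating group and expected it to trim the barrier a little. From the structures one would expect C9-C6 to be stretched only modestly at the transition state, with the forming C9-N3 still long. The forecaster reasoned that C9-C6 would have lost a noticeable fraction of its bond order, while C9-N3 would have only partly built up. The forecaster concluded that C9-C6 would be further along than C9-N3.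

What has to be known now is the geometry of the saddle point. The optimised structure has 2.16 Å for C9-N3 and 1.57 Å for C9-C6 and 1.78 Å for N3-N1 at the transition state. The forecast of 2.05 Å for C9-N3 is 0.11 Å shorter than the calculated value and counts as a hit. On the bond leaving C6: the forecast of 1.75 Å for C9-C6 is 0.18 Å longer than the calculated value.

A length needs a reference, and the questions are what these bonds were at the start and where the new one ends. The reactant has C9-C6 measuring 1.49 Å at the reactant end of the path and N3-N1 measuring 1.24 Å. The new bond settles at C9-N3 measuring 1.42 Å at the product end of the path.

How far has each bond really come? Lengths alone leave that open, and bond orders are the next thing to ask for: the bond orders are of Wiberg's kind, in the IAO basis and the charges are IAO charges, at B3LYP-D3(BJ)/def2-SVP. N3-N1 has made 66% of its change in bond order at the transition state. Beside it, C9-C6 has made 22% of its change in bond order, and C9-N3 has made 16% of its change in bond order. In absolute terms, the bond order of C9-C6 at the transition state, 0.78, is larger than that of N3-N1, 0.50.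

In what sequence do the bonds move? Along the path N3-N1 changes before C9-C6, and along the path N3-N1 changes before C9-N3. And the two bonds at C9? Along the path C9-C6 and C9-N3 change together. The blind forecast that C9-C6 would be further along than C9-N3 at the transition state has the numbers leaning in its favour: they put C9-C6 ahead, though not by enough on every measure for a firm call.

What happens at the atom that departs with N2? The azide nitrogen N1 carries a charge of 0.36 e on N1 at the reactant end of the path, and the saddle point has a charge of 0.15 e on N1 at the transition state.

Where on the path does the saddle point lie, and is there any intermediate stop? The path has a single stage, and the saddle point is early.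

Now the cost: what follows is electronic energy at ωB97M-V/def2-TZVP on geometries from B3LYP-D3(BJ)/def2-SVP in the gas phase wherever nothing else is named, with each barrier counted from the minimum at the reactant end of the path. How high is the climb? The calculation gives a barrier in electronic energy above the minimum at the reactant end of the path at ωB97M-V/def2-TZVP//B3LYP-D3(BJ)/def2-SVP in the gas phase that comes to 30.6 kcal/mol. The blind forecast of 28.0 kcal/mol for the barrier in electronic energy above the minimum at the reactant end of the path at ωB97M-V/def2-TZVP//B3LYP-D3(BJ)/def2-SVP in the gas phase lies 2.6 kcal/mol under the calculated value.

Where does the step end? The calculation closes it with a reaction energy in electronic energy between the minima at the two ends of the path at ωB97M-V/def2-TZVP//B3LYP-D3(BJ)/def2-SVP in the gas phase that comes to -52.9 kcal/mol.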